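`CCOC(=O)[C@H:5]([C:7]#[CH:3])[O:6][CH:9]=[CH2:1]`

The bonds to be made and broken, C1-C3 and O6-C5, stand in the reaction `CCOC(=O)[C@H:5]([C:7]#[CH:3])[O:6][CH:9]=[CH2:1]>>CCOC(=O)[CH:5]=[C:7]=[CH:3][CH2:1][CH:9]=[O:6]`. The step drawn here, read from left to right, is a propargyl Claisen-type [3,3]-sigmatropic rearrangement to an allene.

The reactant, `[CH:3]#[C:7][C@H:5]([O:6][CH:9]=[CH2:1])C(=O)OCC`, is an ethyl ester. Its carbonyl carbon is attached to C5, a stereocentre with four different substituents: one hydrogen, the ester group, the alkyne carbon C7 and the ether oxygen O6. The alkyne is terminal: C7 is triply bonded to C3, and C3 bears one hydrogen. O6 links C5 to a vinyl group, in which C9 bears one hydrogen and is double bonded to C1, a methylene end with two hydrogens. The reactant is therefore both an alkyne and a vinyl ether, with the two units joined through C5 and O6.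

C1 and C3 are the outer ends of these two units. Counting from C1 along C9, O6, C5 and C7 to C3 gives a chain of six atoms, and C1-C3 forms between its two termini while O6-C5 breaks in the middle of the chain. At the saddle point the reacting atoms form a ring of six atoms, and the ester carbonyl group there is s-cis to the developing C5-C7 double bond.

Four further bonds change order in the same step. C9-O6 rises to a double bond, which makes C9 the carbon of an aldehyde. C1-C9 drops to a single bond, so C1 becomes a methylene group between C3 and the aldehyde carbon. C5-C7 rises to a double bond, and C7-C3 goes from triple to double.

The product, `CCOC(=O)[CH:5]=[C:7]=[CH:3][CH2:1][CH:9]=[O:6]`, is an isomer of the reactant, and its allene unit runs from C5 through C7 to C3. C7, the central allene carbon, carries no hydrogen. C5 still holds its hydrogen and the ester group, and C3 holds its hydrogen and the methylene carbon C1. O6, the ether oxygen of the reactant, is the aldehyde oxygen of the product. Among the six reacting atoms, C5 alone carries a group other than hydrogen outside the six, and that group is the ester; its ethoxy part stands apart from the bonds that change.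

A bond's progress is the share made of its change in Wiberg bond order from end to end of the path; the energies, electronic, in the gas phase, at B3LYP-D3(BJ)/def2-SVP, count from the minimum at the reactant end of the path. The step has a barrier of 25.3 kcal/mol and a reaction energy of -28.7 kcal/mol. At the saddle point C1-C3 measures 2.30 Å (bond order 0.28) and O6-C5 measures 1.80 Å (bond order 0.52). On the mean the two forming and breaking bonds have come 36% of their way at the saddle point; the 120 steps of its class computed alike show a median of 38%, eight of ten between 32% and 41%: this step lies inside that span. Cut in two at their median reaction energy, -24.9 kcal/mol, these steps part so: the more downhill half has its saddle points at a median of 37%, the other half at 40%: in this class the bonds have come less far at the saddle points of the more downhill steps; this step is of the more downhill half. Taken class by class, 87 classes computed alike: the classes' saddle points lie at a median of 27% in the third with the most downhill median reaction energies (-107.9 kcal/mol to -31.5 kcal/mol), 39% in the middle third, 51% in the third at the uphill end (-9.5 kcal/mol to +39.7 kcal/mol); this step's class, at -24.9 kcal/mol, belongs to the middle third; for related steps textbooks know this direction, the more downhill the earlier the saddle point, as the Hammond postulate. In this step's class the bonds have come within 6 points of the class's median in eight of ten or more of the steps: so much to allow for on a next step of the class; less far the more downhill that next step is.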